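`CN(C)C(=O)[C@H:4]1[CH2:1][C:5](=O)[CH2:3]1`

Which of the ring bonds C1-C4, C3-C5, C1-C5 and C4-C3 have to break, and which of them stay, in `CN(C)C(=O)[C@H:4]1[CH2:1][C:5](=O)[CH2:3]1>>CN(C)C(=O)[CH:4]=[CH2:3].O=[C:5]=[CH2:1]`?

As drawn, from left to right, this step is a [2+2] cycloreversion of a cyclobutanone to a ketene and an alkene.

What is the starting molecule? It is a single ring of four carbon atoms, joined in the sequence C4, C1, C5, C3 and back to C4. Its four ring bonds are exactly the four bonds of the opening question.

What does each ring atom carry? C5 is the ketone carbon, with a double bond to an oxygen atom outside the ring. C1 and C3 are methylene carbons, each with two hydrogens, and each stands between C4 and C5. C4 carries one hydrogen and the dimethylamide group, attached through the carbonyl carbon of that group; the nitrogen of the group bears two methyl groups. C4 and C5 share no bond, and neither do C1 and C3. The atoms of the dimethylamide group take no part in the bonds that change.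

Which bonds are cut? C1-C4 breaks and C3-C5 breaks. These two are opposite edges of the ring and have no atom in common. Both are single bonds between carbon atoms. No bond forms between atoms that stand apart in the reactant.

What is new in the products? The ring is gone, and one molecule has become two. C1-C5 rises to a double bond. C5 now bears two double bonds, one to C1 and one to its oxygen, and C1 bears its two hydrogens: this is the ketene `C=C=O`. C4-C3 rises to a double bond. C3 is now a methylene end, and C4 bears its hydrogen and the dimethylamide group: this is the alkene `C=CC(=O)N(C)C`.

In this class one molecule passes through the saddle point; level, geometries and harmonic frequencies: B3LYP-D3(BJ)/def2-SVP; an ideal gas, 298.15 K, 1 atm; barriers count from the reactant at its lowest located minimum. From electronic to Gibbs free energy a barrier adds three changes: zero-point energy, thermal enthalpy, and entropy times minus the temperature. This reaction's barrier: 48.9 kcal/mol in electronic energy, 46.6 kcal/mol in free energy; the correction is -2.3 kcal/mol. The entropy term alone comes to -0.5 kcal/mol: a single molecule keeps its translation and nearly all its rotation on the way to the saddle point. Over 44 counted reactions of the class: a median of -1.9 kcal/mol, -2.7 kcal/mol to -1.4 kcal/mol for four in five; here it lies inside that range. For a further reaction of the class: its electronic barrier less 1.9 kcal/mol, margin 0.8 kcal/mol: enough in at least four of five counted reactions. Here: 48.9 kcal/mol less 1.9 kcal/mol leaves 47.0 kcal/mol, against 46.6 kcal/mol computed: 0.4 kcal/mol apart, inside the margin.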